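Notes to self, the one-group swap on the alkyne. As drawn, the three-nitrogen partner is `CC(=O)[N-:6]/[N+:9](C)=[N:3]/C(F)(F)F` in both reactions: an acetyl group on N6, a methyl group on the central N9, a trifluoromethyl group on N3. The alkyne is `[CH:5]#[C:8]C` in the methyl member and `[CH:5]#[C:8]C(F)(F)F` in the trifluoromethyl member. C5 is the terminal carbon and carries only its hydrogen. C8 carries the group that varies. That puts the change directly on an atom of a new bond. The chain N6, N9, N3 closes onto the alkyne: N3-C5 forms at one end, N6-C8 at the other. The product `CC(=O)[N:6]1[C:8](C)=[CH:5][N:3](C(F)(F)F)[N:9]1C` has a five-membered ring holding N6, N9, N3, C5 and C8, and its counterpart `CC(=O)[N:6]1[C:8](C(F)(F)F)=[CH:5][N:3](C(F)(F)F)[N:9]1C` differs only in the group at C8.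

The forecaster judged the dipole to be electron-poor, with both frontier orbitals lowered by its acetyl and trifluoromethyl groups. A methyl group on C8 should raise the filled orbitals of the alkyne, and that should suit such a dipole. The trifluoromethyl group would pull density out of the triple bond, and that would weaken the main interaction, from the alkyne's filled orbital to the dipole's empty one. The forecaster argued that the reverse interaction would be a poor trade, with the dipole's filled orbital already low. It reasoned that the nucleophilic end N6 would be badly matched to a carbon bearing the fluorinated group. The forecaster concluded that the methyl member would have the lower barrier, and it guessed a figure for the gap.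

Energies are given in electronic energy at ωB97M-V/def2-TZVP//B3LYP-D3(BJ)/def2-SVP in the gas phase, unless something else is named, and a barrier is counted from the separated molecules. Now the direction: the blind forecast that the methyl member would have the lower barrier does not hold: the barrier in electronic energy above the separated molecules at ωB97M-V/def2-TZVP//B3LYP-D3(BJ)/def2-SVP in the gas phase for the trifluoromethyl member, 12.7 kcal/mol, is lower than that for the methyl member, 13.9 kcal/mol. On the size of the difference, the blind forecast of 2.5 kcal/mol for the gap by which the methyl member would lie below the other, both barriers taken in electronic energy above the separated molecules at ωB97M-V/def2-TZVP//B3LYP-D3(BJ)/def2-SVP in the gas phase, came out 3.7 kcal/mol too large. Going from the methyl group to the trifluoromethyl group on C8, the barrier in electronic energy above the separated molecules at ωB97M-V/def2-TZVP//B3LYP-D3(BJ)/def2-SVP in the gas phase of the trifluoromethyl member lies 1.2 kcal/mol below that of the methyl member.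

Next, the two transition states, one bond at a time. Bond orders are Wiberg bond orders in the IAO basis, at B3LYP-D3(BJ)/def2-SVP. The varied group stands on C8. The bond to look at next is N6-C8, the new bond at that very carbon. Here N6-C8 at the transition state of the trifluoromethyl member, 2.29 Å, is longer than that bond at the transition state of the methyl member, 2.24 Å. Then to the opposite end of the alkyne, where C5 meets N3: N3-C5 at the transition state of the trifluoromethyl member, 2.07 Å, is shorter than that bond at the transition state of the methyl member, 2.12 Å.

Now within each member, the two new bonds side by side. For the methyl group on C8, N6-C8 at the transition state of the methyl member, 2.24 Å, is longer than N3-C5, 2.12 Å. For the trifluoromethyl group on C8, N6-C8 at the transition state of the trifluoromethyl member, 2.29 Å, is longer than N3-C5, 2.07 Å. Lengths are one measure, and bond orders give another. In those terms, the two members are about the same in the share of its change in bond order that N3-C5 has made and the share of its change in bond order that N6-C8 has made, all at the transition state. On where the saddle point sits along the path, the transition state is early in both members.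

Then the end of the step, the ring product of each member. The reaction energy in electronic energy between the separate, relaxed molecules of the two sides at ωB97M-V/def2-TZVP//B3LYP-D3(BJ)/def2-SVP in the gas phase for the methyl member, -66.3 kcal/mol, and that for the trifluoromethyl member, -67.3 kcal/mol, are about the same. Finally, a second pair of barriers: the barrier in electronic energy above the separated molecules at B3LYP-D3(BJ)/def2-SVP in the gas phase for the methyl member, 7.3 kcal/mol, and that for the trifluoromethyl member, 6.4 kcal/mol, are about the same.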